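How close can someone come to the barrier and the transition state of this step with only the drawn structures to go on?

Let us begin with what the forecaster could see, and what not. The forecaster could see the structures, the bonds that change, the level and the medium; it could see none of the calculation's numbers. So start where it started, with the drawing. The step is `CS(=O)(=O)[C:2]([CH:4]=[CH2:1])=[CH2:7].FC(F)[CH:8]=[O:3]>>CS(=O)(=O)[C:2]1=[CH:4][CH2:1][O:3][C@H:8](C(F)F)[CH2:7]1`.

As drawn, from left to right, this step is a hetero-Diels-Alder reaction of a diene with a heterodienophile.

Partner A is `[CH2:1]=[CH:4][C:2](=[CH2:7])S(C)(=O)=O`, which bears C1, C2, C4 and C7, and partner B is `[O:3]=[CH:8]C(F)F`, which bears O3 and C8.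

Read partner A along its chain: C1 is doubly bonded to C4, C4 is singly bonded to C2, and C2 is doubly bonded to C7. The methylsulfonyl group stands on C2. In partner B, C8 is doubly bonded to O3 and carries the difluoromethyl group. Two bonds form, C7-C8 and C1-O3, and they close a ring of six atoms: C1, C4, C2, C7, C8 and O3. In the product, C2-C4 rises to a double bond, while C7-C2, C4-C1 and C8-O3 each drop to a single bond.

From these structures the forecaster reasoned that both partners were electron-poor. It reasoned, mistakenly, that the methylsulfonyl group would make C7 the terminus most willing to give electrons, when in fact this acceptor group makes C7 the more electrophilic terminus. It expected the difluoromethyl group to make C8 strongly electrophilic. The forecaster expected a well-advanced C7-C8 bond at the transition state. C1-O3 was expected to be a clearly longer contact, since the oxygen of a fluorinated aldehyde should be a poor nucleophile and C1 should be only weakly activated. The forecaster judged the orbital match mediocre because neither partner would supply a high-lying filled orbital. It expected the diene to pay for reaching the shape that the ring closure needs. Bringing two molecules together would add a further free-energy cost. From these costs the forecaster inferred a value for the free-energy barrier. It pictured one bond partly made and the other loosely engaged, and it concluded that the transition state would be central.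

Now let us go through the calculation, beginning with the geometry. The optimised saddle point has a C7-C8 distance of 2.10 Å at the transition state. The forecast of 2.12 Å for C7-C8 turned out 0.02 Å too long, which counts as a hit. At the oxygen end of the forming ring, the same structure has a C1-O3 distance of 2.06 Å. The forecast of 2.48 Å for C1-O3 turned out 0.42 Å too long. The path ends with a C7-C8 distance of 1.53 Å at the product end of the path and a C1-O3 distance of 1.42 Å.

How far have the bonds come at that saddle point? Here we need one convention: bond orders are Wiberg bond orders in the IAO basis and charges are IAO charges, at B3LYP-D3(BJ)/def2-SVP. The two new bonds stand at a C7-C8 bond order of 0.42 at the transition state and a C1-O3 bond order of 0.34. C7-C8 has made 42% of its change in bond order, and C1-O3 has made 35% of its change in bond order. The two forming bonds have made 38% of their change in bond order on average. On the position of the saddle point along the path, the blind forecast that the transition state would be central does not hold: the saddle point is early.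

Look next at the bonds that were already there. Along the chain of partner A, the computed structure has a C2-C4 bond order of 1.39 at the transition state, a C7-C2 bond order of 1.44 and a C4-C1 bond order of 1.47. The carbonyl of partner B has a C8-O3 bond order of 1.49. The two forming bonds are also compared directly, with a synchronicity of 0.90 at the transition state. Between the molecules, partner A has given up 0.19 e of charge at the transition state, and partner B has taken up 0.19 e of charge at the transition state. The path has a single stage.

That leaves the energies, and they need a convention as well: unless the sentence names something else, read every energy as free energy (harmonic, 1 M) at ωB97M-V/def2-TZVP on geometries from B3LYP-D3(BJ)/def2-SVP in the gas phase and every barrier as measured from the separated molecules. Start with what the partners pay and what they receive at the saddle point: the 23.1 kcal/mol of electronic energy to distort partner A, the 12.3 kcal/mol of electronic energy to distort partner B and the electronic interaction energy of -23.1 kcal/mol between them add up to the barrier of 12.3 kcal/mol in electronic energy above the separated molecules at B3LYP-D3(BJ)/def2-SVP in the gas phase. For the whole step the calculation has a reaction energy of -20.2 kcal/mol between the separate, relaxed molecules of the two sides, in free energy (harmonic, 1 M) at ωB97M-V/def2-TZVP//B3LYP-D3(BJ)/def2-SVP in the gas phase. The climb that the question asked about comes out as a barrier of 32.5 kcal/mol above the separated molecules, in free energy (harmonic, 1 M) at ωB97M-V/def2-TZVP//B3LYP-D3(BJ)/def2-SVP in the gas phase. The blind forecast of 32.0 kcal/mol for the barrier in free energy (harmonic, 1 M) above the separated molecules at ωB97M-V/def2-TZVP//B3LYP-D3(BJ)/def2-SVP in the gas phase turned out 0.5 kcal/mol too low, which counts as a hit.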